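`CC(C)(C)[c:7]1[n:11][n:1][cH:6][n:8][n:5]1.[CH:10]#[CH:4]>>CC(C)(C)[C@:7]12[N:11]=[N:1][C@H:6]([N:8]=[N:5]1)[CH:4]=[CH:10]2`

`CC(C)(C)[c:7]1[n:11][n:1][cH:6][n:8][n:5]1.C[C:4]#[CH:10]>>CC(C)(C)[C@:7]12[N:11]=[N:1][C@H:6]([N:8]=[N:5]1)[C:4](C)=[CH:10]2`

The pair shown is made of two reactions of a single class: each time, from left to right as drawn, a Diels-Alder reaction of an azine with an alkyne.

The single change between the two structures stands on C4: the hydrogen member carries a hydrogen atom there, the methyl member a methyl group. On the left-hand side of each reaction stand two molecules: a six-membered azine ring of C7, N11, N1, C6, N8 and N5, with a tert-butyl group on C7 and a hydrogen atom on C6, and an alkyne whose triple bond joins C10 and C4. On the right-hand side stands one bicyclic molecule, in which C7 and C6 are bridgeheads linked by three two-atom bridges: N11-N1, N5-N8 and C10-C4. Two bonds form, C7-C10 and C6-C4, and no pair of atoms bonded on the left-hand side is parted. C7-N5, C7-N11, N8-C6 and N1-C6 each drop to a single bond; N5-N8 and N11-N1 each rise to a double bond; C10-C4 drops to a double bond. The methyl group sits on an atom whose bonds change, on both sides: on the left on the alkyne carbon C4, on the right on C4 of the C10-C4 double bond, next to C6 across the new bond C6-C4.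

Right-hand side less left-hand side, taken between the separate, relaxed molecules of the two sides: that is either member's reaction energy; neither kind of energy has structures of its own: structures and harmonic frequencies are those of B3LYP-D3(BJ)/def2-SVP; only the kind of energy changes; level and medium stay B3LYP-D3(BJ)/def2-SVP and the gas phase; which member has the lower, that is the more negative, reaction energy is said only for differences above 1.0 kcal/mol; a molecule's zero-point-corrected energy takes in, beside the electronic energy, the energy that its harmonic vibrations keep at absolute zero. For the reaction energy in electronic energy the calculation returns -42.5 kcal/mol for the hydrogen member and -39.8 kcal/mol for the methyl member: the hydrogen member is lower in reaction energy by 2.7 kcal/mol. In the zero-point-corrected energy the reaction energy of the hydrogen member is -38.6 kcal/mol and that of the methyl member -36.4 kcal/mol; the difference comes to 2.2 kcal/mol, and the lower value belongs to the hydrogen member. Run the methyl member's reaction forwards and the hydrogen member's backwards, on paper: the energy of that exchange is the methyl member's reaction energy less the hydrogen member's. Between electronic energy and the zero-point-corrected energy the shifts in reaction energy are +3.9 kcal/mol for the hydrogen member, +3.4 kcal/mol for the methyl member; the difference reads +2.7 kcal/mol in electronic energy and +2.2 kcal/mol in the zero-point-corrected energy and so changes by 0.5 kcal/mol. In this class, where 100 pairs of 84 reactions are counted, the median sizes are 3.5 kcal/mol for the shift of a reaction energy and 0.3 kcal/mol for the change of a difference; in eight pairs out of ten the change stays at 0.5 kcal/mol or less; 82 pairs can be ranked in electronic energy, and in the zero-point-corrected energy the ranking is unchanged in 75, reversed in none and lost, as too close, in 7; the pairs counted for the class include this pair. If a further pair from the class is to be judged, take the difference as it stands in electronic energy and use that value in the zero-point-corrected energy: eight pairs out of ten stay within 0.5 kcal/mol; the lower member stays the lower in 75 of 82 pairs that can be ranked; a difference changes by 0.3 kcal/mol in the median, a reaction energy on its own shifts by 3.5 kcal/mol: at least twice as much; the 0.5 kcal/mol reflects how the differences scatter, not how accurate the harmonic treatment is. The rule, applied to this pair, misses by 0.5 kcal/mol, within the 0.5 kcal/mol allowed; in electronic energy as in the zero-point-corrected energy, the lower reaction energy belongs to the hydrogen member.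

How often such an estimate holds was counted on some computed cases of the class; for further cases it may hold less often.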